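Let us start with what is drawn. In `CC(=O)/[CH:1]=[N+:3](/C)[O-:4]` the carbon C1 carries an acetyl group, N3 carries a methyl group and a formal positive charge, and O4 carries the negative one. In `CC(=O)O[CH:5]=[CH2:6]` the alkene carbon C5 bears the acetoxy group, while C6 is a plain methylene end. The product `CC(=O)O[C@H:5]1[C@H:1](C(C)=O)[N:3](C)[O:4][CH2:6]1` is a saturated ring of five atoms. Two new bonds are needed to get there: C1-C5 forms and O4-C6 forms. C1-N3 drops to a single bond, and C5-C6 drops to a single bond. The reacting atoms form a ring of five atoms at the saddle point, and the approach is endo.

What would we say with no computer at hand? The forecaster reasoned that the acetyl group makes the three-atom partner electron-poor and that the acetoxy oxygen makes the alkene electron-rich. It reasoned that this pairing should reduce a barrier that it expected to be low to moderate anyway. For the energy of reaction, the forecaster argued that trading two pi bonds for two sigma bonds should release a good deal of energy. It thought that the lost conjugation of the acetyl group would take some of that back.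

Now we need a convention before any number goes on the board: barriers are counted from the separated molecules; unless something else is named they are given in electronic energy, in the gas phase, at ωB97M-V/def2-TZVP//B3LYP-D3(BJ)/def2-SVP. For this saddle point we then write a barrier of 15.9 kcal/mol in electronic energy above the separated molecules at ωB97M-V/def2-TZVP//B3LYP-D3(BJ)/def2-SVP in the gas phase. On the height of the climb, the blind forecast of 12.0 kcal/mol for the barrier in electronic energy above the separated molecules at ωB97M-V/def2-TZVP//B3LYP-D3(BJ)/def2-SVP in the gas phase came out 3.9 kcal/mol too low. The other side of the profile is a reaction energy in electronic energy between the separate, relaxed molecules of the two sides at ωB97M-V/def2-TZVP//B3LYP-D3(BJ)/def2-SVP in the gas phase that comes to -32.7 kcal/mol. The blind forecast of -26.0 kcal/mol for the reaction energy in electronic energy between the separate, relaxed molecules of the two sides at ωB97M-V/def2-TZVP//B3LYP-D3(BJ)/def2-SVP in the gas phase came out 6.7 kcal/mol too high.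

The same saddle point carries other numbers as well. Next on the board, going from electronic energy to electronic energy with zero-point energy at B3LYP-D3(BJ)/def2-SVP in the gas phase raises the barrier, counted from the separated molecules, by 1.2 kcal/mol. The enthalpy of activation is the gap in heat content between saddle point and starting molecules, thermal energy included. Here, going from electronic energy to enthalpy at B3LYP-D3(BJ)/def2-SVP in the gas phase moves the barrier, counted from the separated molecules, by 0.6 kcal/mol, which counts as about the same. For the free energy, going from electronic energy to free energy (harmonic, 1 atm) at B3LYP-D3(BJ)/def2-SVP in the gas phase raises the barrier, counted from the separated molecules, by 14.7 kcal/mol. With the low modes treated separately and the standard state changed, we arrive at a barrier of 29.3 kcal/mol in free energy (low modes after Grimme, 1 M) above the separated molecules at ωB97M-V/def2-TZVP//B3LYP-D3(BJ)/def2-SVP in the gas phase.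

We keep the geometries and change the level: the barrier in electronic energy above the separated molecules in the gas phase, always with the saddle point and the minima on both sides as optimised at B3LYP-D3(BJ)/def2-SVP, comes to 11.5 kcal/mol at B3LYP-D3(BJ)/def2-SVP, 14.7 kcal/mol at M06-2X/6-311+G(d,p), 16.7 kcal/mol at ωB97X-D/6-311+G(d,p) and 15.9 kcal/mol at ωB97M-V/def2-TZVP. Last comes the medium, where going from the gas phase to the SMD (solvation model based on density) continuum model of toluene at B3LYP-D3(BJ)/def2-SVP, in electronic energy, raises the barrier, counted from the separated molecules, by 1.5 kcal/mol, and going from the gas phase to the SMD (solvation model based on density) continuum model of acetonitrile at B3LYP-D3(BJ)/def2-SVP, in electronic energy, raises the barrier, counted from the separated molecules, by 1.3 kcal/mol.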